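`C=C[N:2]=[N+:7]=[N-:1].Clc1ccc([C:4]#[CH:8])cc1`

The question is what an oxazol-2-yl group in place of a 4-chlorophenyl group on C4 does to the barrier of the ring closure between a vinyl azide and a terminal alkyne.

The 4-chlorophenyl member is drawn as `C=C[N:2]=[N+:7]=[N-:1].Clc1ccc([C:4]#[CH:8])cc1>>C=C[n:2]1[n:7][n:1][c:4](-c2ccc(Cl)cc2)[cH:8]1` and the oxazol-2-yl member as `C=C[N:2]=[N+:7]=[N-:1].c1coc([C:4]#[CH:8])n1>>C=C[n:2]1[n:7][n:1][c:4](-c2ncco2)[cH:8]1`. Both members start from the azide `C=C[N:2]=[N+:7]=[N-:1]`, whose vinyl group sits on N2. The group that varies sits directly on C4, an atom that gains a bond, while C8 carries a hydrogen. The oxazol-2-yl ring is joined to C4 through the carbon that lies between its oxygen and its nitrogen. In each member two bonds form, N2-C8 and N1-C4, and the product holds a triazole, a ring of five atoms.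

From the structures, a chlorophenyl ring would be a mild acceptor and a fairly ordinary aryl group. The forecaster reasoned, mistakenly, that the oxazol-2-yl ring would make C4 more electrophilic and the triple bond more polarized toward C8, whereas such an acceptor ring makes the far carbon, C8, the electrophilic one and draws π density toward C4. In the forecaster's view, the ring's effect should lower the acceptor orbital of the alkyne and improve its match with the azide. The forecaster expected the oxazol-2-yl alkyne to have the lower barrier and guessed the size of the gap.

For the energies that follow, unless something else is named, an energy here is an electronic energy at ωB97M-V/def2-TZVP on geometries from B3LYP-D3(BJ)/def2-SVP in the gas phase and a barrier is counted from the separated molecules. The blind forecast that the oxazol-2-yl member would have the lower barrier holds: the barrier in electronic energy above the separated molecules at ωB97M-V/def2-TZVP//B3LYP-D3(BJ)/def2-SVP in the gas phase for the oxazol-2-yl member, 20.0 kcal/mol, is lower than that for the 4-chlorophenyl member, 21.4 kcal/mol. Turning to the size of the difference, the blind forecast of 1.5 kcal/mol for the gap by which the oxazol-2-yl member would lie below the other, both barriers taken in electronic energy above the separated molecules at ωB97M-V/def2-TZVP//B3LYP-D3(BJ)/def2-SVP in the gas phase, came out 0.1 kcal/mol too large, which counts as a hit. Set side by side in the calculation, the barrier in electronic energy above the separated molecules at ωB97M-V/def2-TZVP//B3LYP-D3(BJ)/def2-SVP in the gas phase of the 4-chlorophenyl member lies 1.4 kcal/mol above that of the oxazol-2-yl member.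

The transition states come next, and for them charges are IAO charges and bond orders are Wiberg bond orders in the IAO basis, at B3LYP-D3(BJ)/def2-SVP. The bond to ask about is N1-C4, which ends on the atom carrying the group, and then its partner N2-C8. N2-C8 at the transition state of the 4-chlorophenyl member, 2.17 Å, is shorter than N1-C4, 2.22 Å, and N2-C8 at the transition state of the oxazol-2-yl member, 2.16 Å, is shorter than N1-C4, 2.25 Å. The two members are about the same in the N2-C8 distance, the N1-C4 distance and the charge on N2, all at the transition state. As for bond progress, at the transition state of the 4-chlorophenyl member, N2-C8 and N1-C4 are about equally far along, and at the transition state of the oxazol-2-yl member, N2-C8 and N1-C4 are about equally far along. On the position along the path, the transition state is early in both members.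

The charges on the two alkyne carbons are the next thing to read. At C4, the atom carrying the group, the charge on C4 at the transition state of the oxazol-2-yl member, -0.08 e, is more negative than that at the transition state of the 4-chlorophenyl member, -0.05 e. At its neighbour, the charge on C8 at the transition state of the 4-chlorophenyl member, -0.18 e, is more negative than that at the transition state of the oxazol-2-yl member, -0.14 e. The azide end, C4's partner in the forming bond, shows N1 with a charge of -0.14 e at the transition state of the 4-chlorophenyl member, beside N1 with a charge of -0.12 e at the transition state of the oxazol-2-yl member.

As for where the step ends, the reaction energy in electronic energy between the separate, relaxed molecules of the two sides at ωB97M-V/def2-TZVP//B3LYP-D3(BJ)/def2-SVP in the gas phase for the oxazol-2-yl member, -76.0 kcal/mol, is lower than that for the 4-chlorophenyl member, -73.0 kcal/mol. Finally, the barrier in electronic energy above the separated molecules at B3LYP-D3(BJ)/def2-SVP in the gas phase for the oxazol-2-yl member, 14.4 kcal/mol, and that for the 4-chlorophenyl member, 15.2 kcal/mol, are about the same.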